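`C[C:1]([CH:2]=[CH2:9])=[CH2:6].c1coc(C[CH:7]=[O:5])c1`

Each aldehyde has a hydrogen and a methylene on its carbonyl carbon C7, and that methylene bears the group that varies: 2-furyl in `[O:5]=[CH:7]Cc1ccco1`, dimethylcarbamoyl in `CN(C)C(=O)C[CH:7]=[O:5]`. The varied group stands next to C7, on no atom that gains or loses a bond. The partner in both members is the diene `[CH2:9]=[CH:2][C:1](=[CH2:6])C`, with its methyl on C1.

What bonds change? For the 2-furyl member the reaction as drawn is `C[C:1]([CH:2]=[CH2:9])=[CH2:6].c1coc(C[CH:7]=[O:5])c1>>C[C:1]1=[CH:2][CH2:9][O:5][C@H:7](Cc2ccco2)[CH2:6]1`. C6-C7 forms between one diene end and the carbonyl carbon, and C9-O5 forms between the other diene end and the carbonyl oxygen. C1-C2 rises to a double bond, while C6-C1, C2-C9 and C7-O5 each drop to a single bond. The drawn product of either member is a six-membered ring with one oxygen.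

What might a group on that methylene do to the barrier? The forecaster reasoned that the aldehyde would be the electron-poor partner and that a more electrophilic C7 should bring a smaller barrier. The amide carbonyl was thought to pull electrons through the methylene and to make C7 a noticeably better acceptor. The forecaster expected the 2-furyl group to withdraw only weakly and to add only a modest contact with the diene. The forecaster concluded that the dimethylcarbamoyl member would have the lower barrier, and it reasoned that the gap would be real but not large with the methylene in between.

What follows is electronic energy at ωB97M-V/def2-TZVP on geometries from B3LYP-D3(BJ)/def2-SVP in the gas phase, with each barrier counted from the separated molecules, wherever nothing else is named. The blind forecast that the dimethylcarbamoyl member would have the lower barrier does not hold: the barrier in electronic energy above the separated molecules at ωB97M-V/def2-TZVP//B3LYP-D3(BJ)/def2-SVP in the gas phase for the 2-furyl member, 22.8 kcal/mol, is lower than that for the dimethylcarbamoyl member, 24.1 kcal/mol. On the size of the gap, the blind forecast of 1.5 kcal/mol for the gap by which the dimethylcarbamoyl member would lie below the other, both barriers taken in electronic energy above the separated molecules at ωB97M-V/def2-TZVP//B3LYP-D3(BJ)/def2-SVP in the gas phase, came out 2.8 kcal/mol too large. Member against member, the barrier in electronic energy above the separated molecules at ωB97M-V/def2-TZVP//B3LYP-D3(BJ)/def2-SVP in the gas phase of the 2-furyl member lies 1.3 kcal/mol below that of the dimethylcarbamoyl member.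

What do the two transition states look like? In each member the reacting atoms form a ring of six atoms, in the endo shape. The bond orders are of Wiberg's kind, in the IAO basis, at B3LYP-D3(BJ)/def2-SVP. The group stands next to C7, and the bond to ask about is C6-C7, then C9-O5. The two members are about the same in the mean share of their change in bond order that the two forming bonds have made, the share of its change in bond order that C6-C7 has made, the share of its change in bond order that C9-O5 has made and the synchronicity, all at the transition state. Within the dimethylcarbamoyl member, at the transition state of the dimethylcarbamoyl member, C9-O5 is less advanced than C6-C7.

Where on the path do these saddle points stand? The transition state is central in both members.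

Where does the step end? The reaction energy in electronic energy between the separate, relaxed molecules of the two sides at ωB97M-V/def2-TZVP//B3LYP-D3(BJ)/def2-SVP in the gas phase for the 2-furyl member, -30.1 kcal/mol, is lower than that for the dimethylcarbamoyl member, -29.0 kcal/mol.

How far does the gap hang on the method? The barrier in electronic energy above the separated molecules at B3LYP-D3(BJ)/def2-SVP in the gas phase for the dimethylcarbamoyl member, 18.4 kcal/mol, and that for the 2-furyl member, 17.8 kcal/mol, are about the same.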